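The bonds to make and break in `CS(=O)(=O)/[CH:9]=[CH:3]/C.CC(C)[C:8](=[O:4])[O:7][OH:6]>>CS(=O)(=O)[C@H:9]1[C@H:3](C)[O:6]1.CC(C)[C:8]([OH:4])=[O:7]` are these: C3-O6, C9-O6 and H6-O4 form, while O6-H6 and O6-O7 break. The step drawn here, read from left to right, is an epoxidation of an alkene by a peracid (the Prilezhaev reaction).

Let us read the board slowly. On the left, O6 is the peroxide oxygen that carries H6 and is tied to O7. O7 is bonded to C8 of the peracid, and C8 also has O4 as its carbonyl oxygen. In the other molecule, C3 bears the methyl group, C9 bears the methylsulfonyl group, and these two carbons share the double bond. On the right, O6 is joined to both C3 and C9, so the product has a three-membered ring of two carbons and one oxygen. The former H6 is now bonded to O4. C3-C9 drops to a single bond. C8-O4 drops to a single bond as well, and O7-C8 rises to a double bond, so the acid carries its carbonyl on the other oxygen.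

We have one saddle point for this step, optimised along with the minima on both sides at B3LYP-D3(BJ)/def2-SVP in gas phase. Every other level on our board is a single point on those structures. How high is the barrier at the level of the geometry? What does B3LYP-D3(BJ)/def2-TZVP do to that number, and what does ωB97X-D/def2-SVP do to it?

From here on, read every energy as electronic energy at B3LYP-D3(BJ)/def2-SVP in the gas phase unless the sentence names something else, and every barrier as measured from the separated molecules. We change the basis set to begin with: in electronic energy in the gas phase, the change from B3LYP-D3(BJ)/def2-SVP to B3LYP-D3(BJ)/def2-TZVP//B3LYP-D3(BJ)/def2-SVP raises the barrier, counted from the separated molecules, by 3.0 kcal/mol. Now we change the functional instead: in electronic energy in the gas phase, the change from B3LYP-D3(BJ)/def2-SVP to ωB97X-D/def2-SVP//B3LYP-D3(BJ)/def2-SVP raises the barrier, counted from the separated molecules, by 10.8 kcal/mol. That brings us to the barriers themselves, with the level of the geometry in front and the other two in the same order. In the calculation, one set of structures, the saddle point and the minima on both sides as optimised at B3LYP-D3(BJ)/def2-SVP, gives a barrier in electronic energy above the separated molecules in the gas phase of 12.7 kcal/mol at B3LYP-D3(BJ)/def2-SVP, 15.7 kcal/mol at B3LYP-D3(BJ)/def2-TZVP and 23.5 kcal/mol at ωB97X-D/def2-SVP.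

Now the whole step, from the separated reactants to the separated products. What does each of the three levels give for it? For the level of the geometry, the calculation has a reaction energy of -48.0 kcal/mol at B3LYP-D3(BJ)/def2-SVP in the gas phase, in electronic energy, between the separate, relaxed molecules of the two sides. Next comes a reaction energy of -44.1 kcal/mol at B3LYP-D3(BJ)/def2-TZVP//B3LYP-D3(BJ)/def2-SVP in the gas phase, in electronic energy, between the separate, relaxed molecules of the two sides. The third entry on the board is a reaction energy of -53.4 kcal/mol at ωB97X-D/def2-SVP//B3LYP-D3(BJ)/def2-SVP in the gas phase, in electronic energy, between the separate, relaxed molecules of the two sides.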